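A: The bonds to be made and broken in `OC[C@@H]1[NH:1][CH2:9]1>>OC[C@@H]1[NH2+:1][CH-:9]1` are N1-H9 and C9-H9: what kind of step is this, what sits at the reacting atoms, and how much does its barrier depend on the method of calculation?

B: What changes in this step is this: a hydrogen-nitrogen bond forms and a carbon-hydrogen bond breaks; the class of this step holds steps that start from one molecule, taken from two public data sets and computed anew, that share one pattern of such changes with it. Membership goes by the changing bonds and by which of them share an atom, not by what else the molecule bears; the largest member has 9 non-hydrogen atoms.

Start with the reactant as drawn. It is an aziridine, a three-membered ring of two carbons and one nitrogen. The ring nitrogen is N1: it is neutral, bears one hydrogen and is bonded to both ring carbons. C9 is the ring methylene carbon: it is bonded to N1 and to the other ring carbon, and it bears two hydrogens, one of which is H9. The other ring carbon is a stereocentre and carries a hydroxymethyl group. The reaction as drawn has one molecule on each side, and H9 passes from C9 to N1, its direct neighbour in the ring. With the new N1-H9 bond, N1 bears two hydrogens and a formal positive charge; with C9-H9 lost, C9 bears one hydrogen and a formal negative charge.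

Electronic energies in the gas phase, barriers from the minimum at the reactant end of the path; both levels on geometries from B3LYP-D3(BJ)/def2-SVP. From M06-2X/def2-TZVP to ωB97M-V/def2-TZVP this step's barrier goes from 72.5 kcal/mol to 70.0 kcal/mol: by -2.5 kcal/mol. That move has a median of -1.2 kcal/mol in its class (223 steps computed alike) and runs from -2.5 kcal/mol to 0.0 kcal/mol in eight of ten: this step lies at the lower edge of that span. Here the allowance outweighs the class's median move, -1.2 kcal/mol; for a next step of this class computed alike, add the class's median to its barrier at M06-2X/def2-TZVP and allow 1.3 kcal/mol either way for the barrier at ωB97M-V/def2-TZVP: the sum lay that near in eight of ten or more of the steps counted. Left as it stands, this step's 72.5 kcal/mol at M06-2X/def2-TZVP lies 2.5 kcal/mol from its barrier at ωB97M-V/def2-TZVP; the class's median added gives a sum of 71.3 kcal/mol, 1.3 kcal/mol away: within the allowance. This step belongs to the 223 steps counted.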